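Notes to self on the carbamoyl shift `[H]/[N:7]=[C:4](\C)[O:2][C:9](N)=O>>C[C:4]([NH:7][C:9](N)=O)=[O:2]`. The forecaster could see the two drawn structures, the list of bonds that change, the level of theory and the medium. It saw nothing of the calculation itself.

What the drawings say. In the reactant `[H]/[N:7]=[C:4](\C)[O:2][C:9](N)=O` the carbamoyl carbon C9 hangs on the oxygen O2, and O2 sits on C4, which also carries a methyl group and a double bond to the nitrogen N7. In the product `C[C:4](=[O:2])[NH:7][C:9](N)=O` C9 hangs on N7. C9-N7 forms and C9-O2 breaks. C4-O2 rises to a double bond, and C4-N7 drops to a single bond. The reacting atoms C4, O2, C9 and N7 close a ring of four atoms at the transition state.

Now the forecast. The forecaster reasoned that the lone pair on N7 would attack C9 while the bond from C9 to O2 loosens. It reasoned that the amino group on C9 would feed into the carbonyl group and should make C9 a weaker electrophile, which should push the barrier up. The methyl group on C4 was expected to matter only slightly. The forecaster judged that the tight angle at C9 in the four-membered ring would be the main cost. It reasoned that the gas phase would offer no proton relay to ease the shift. For the geometry, the forecaster argued that both partial bonds should stay fairly short because the ring is so small. It expected the forming bond to be somewhat longer than the breaking one, and it expected the breaking bond to be stretched but still short of full cleavage. The forecaster held that the ring constraint would keep the transition state near the midpoint of the exchange, even with a strong driving force toward the product.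

Then the calculation, geometry to begin with. The breaking bond starts from a C9-O2 distance of 1.41 Å at the reactant end of the path, and the new bond ends at a C9-N7 distance of 1.43 Å at the product end of the path. At the saddle point the calculation gives 1.89 Å for C9-N7 and 1.84 Å for C9-O2 at the transition state.

How far has each bond gone there? A convention before the numbers: the bond orders are of Wiberg's kind, in the IAO basis and the charges are IAO charges, at B3LYP-D3(BJ)/def2-SVP. The calculation gives a bond order of 0.43 for C9-N7 at the transition state and a bond order of 0.41 for C9-O2. In terms of progress, C9-N7 has made 42% of its change in bond order, and C9-O2 has made 55% of its change in bond order. The two bonds inside the imidate part show a bond order of 1.34 for C4-O2 and a bond order of 1.54 for C4-N7. As an overall measure, on average the two forming and breaking bonds stand at 49% of their change in bond order. The calculation also gives a synchronicity of 0.87 at the transition state, and along the path the bonds change in one stage.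

A look at the charges on the oxygen that lets go: the calculation gives a charge of -0.34 e on O2 at the reactant end of the path and then a charge of -0.45 e on O2 at the transition state.

Energies next, and the convention for them: energies are given in electronic energy at ωB97M-V/def2-TZVP//B3LYP-D3(BJ)/def2-SVP in the gas phase, unless something else is named, and a barrier is counted from the minimum at the reactant end of the path. The calculation gives a barrier of 31.9 kcal/mol in electronic energy above the minimum at the reactant end of the path at ωB97M-V/def2-TZVP//B3LYP-D3(BJ)/def2-SVP in the gas phase. For the whole step it gives a reaction energy of -20.3 kcal/mol in electronic energy between the minima at the two ends of the path at ωB97M-V/def2-TZVP//B3LYP-D3(BJ)/def2-SVP in the gas phase.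

Verdicts, item by item. On the new bond: the blind forecast of 1.95 Å for C9-N7 at the transition state came out 0.06 Å too long, which counts as a hit. On the bond that goes: the forecast of 1.80 Å for C9-O2 came out 0.04 Å too short, which counts as a hit. On the place of the saddle point: the blind forecast that the transition state would be central holds: the transition state is central. On the height of the climb: the blind forecast of 33.0 kcal/mol for the barrier in electronic energy above the minimum at the reactant end of the path at ωB97M-V/def2-TZVP//B3LYP-D3(BJ)/def2-SVP in the gas phase came out 1.1 kcal/mol too high, which counts as a hit.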